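On seeing `COC(=O)[N:1]=[N+:9]=[N-:5].c1coc(C[C:8]#[CH:7])n1>>COC(=O)[n:1]1[n:9][n:5][cH:7][c:8]1Cc1ncco1`, the forecaster reasoned that the ester group on N1 would pull electron density out of the azide and lower its empty orbital. The step drawn here, read from left to right, is a 1,3-dipolar cycloaddition of an azide to an alkyne. Partner A is `COC(=O)[N:1]=[N+:9]=[N-:5]`, which bears N1, N5 and N9, and partner B is `[CH:7]#[C:8]Cc1ncco1`, which bears C7 and C8. Two bonds form, N1-C8 and N5-C7, and the ring closes through them. The ester group stays on N1 in the product, and the methylene arm stays on C8.

The forecaster expected the alkyne to donate into that lowered orbital. It expected this azide to be more reactive than a simple alkyl azide. The barrier should then sit below that of the parent case. The forecaster judged that the methylene arm on C8 would act as an ordinary alkyl substituent and would offer only mild activation. The forecaster reasoned that the unsubstituted C7 should bear the larger coefficient of the occupied orbital of the alkyne. It thought that N5 would be the free end of the dipole. The forecaster inferred that N5-C7 would be the more advanced bond. The forecaster reasoned that N1-C8 would join two substituted atoms and should trail it. Both distances should stay beyond those of the final ring bonds. The forecaster pictured the dipole as already bent and the alkyne substituents as bending back. It concluded that the transition state would be central.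

Now the calculation, starting from the shape of the path. On the way from the separated molecules to the ring, the path runs in one stage. How high is the climb to the saddle point? Unless the sentence names something else, read every energy as electronic energy at ωB97M-V/def2-TZVP on geometries from B3LYP-D3(BJ)/def2-SVP in the gas phase and every barrier as measured from the separated molecules. One set of structures, the saddle point and the minima on both sides as optimised at B3LYP-D3(BJ)/def2-SVP, gives a barrier in electronic energy above the separated molecules in the gas phase of 11.5 kcal/mol at B3LYP-D3(BJ)/def2-SVP, 21.7 kcal/mol at M06-2X/def2-TZVP, 12.0 kcal/mol at PBE0-D3(BJ)/def2-SVP, 21.7 kcal/mol at ωB97X-D/def2-TZVP and 18.8 kcal/mol at ωB97M-V/def2-TZVP. The blind forecast of 23.0 kcal/mol for the barrier in electronic energy above the separated molecules at ωB97M-V/def2-TZVP//B3LYP-D3(BJ)/def2-SVP in the gas phase turned out 4.2 kcal/mol too high. Over the whole step, the calculation gives a reaction energy of -68.6 kcal/mol at ωB97M-V/def2-TZVP//B3LYP-D3(BJ)/def2-SVP in the gas phase, in electronic energy, between the separate, relaxed molecules of the two sides.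

The energy spent on reshaping the partners comes next. The electronic distortion energy of partner B at B3LYP-D3(BJ)/def2-SVP in the gas phase, 8.7 kcal/mol, is smaller than that of partner A, 22.3 kcal/mol. Opposite these costs stands an electronic interaction energy of -19.6 kcal/mol between the two distorted partners at the transition state at B3LYP-D3(BJ)/def2-SVP in the gas phase.

What separates the reacting atoms at the saddle point? The optimised structure shows N5-C7 measuring 2.11 Å at the transition state. The forecast of 2.15 Å for N5-C7 turned out 0.04 Å too long, which counts as a hit. In the same structure we find N1-C8 measuring 2.23 Å. The forecast of 2.30 Å for N1-C8 turned out 0.07 Å too long, which counts as a hit. In the finished ring, the computed structure has N1-C8 measuring 1.38 Å at the product end of the path and N5-C7 measuring 1.37 Å.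

How far have the bonds come at the saddle point? The charges are IAO charges and the bond orders are of Wiberg's kind, in the IAO basis, at B3LYP-D3(BJ)/def2-SVP. The new bonds stand at a bond order of 0.25 for N1-C8 at the transition state and a bond order of 0.34 for N5-C7. The partners themselves retain a bond order of 2.16 for N9-N5 and a bond order of 2.53 for C8-C7. N1-C8 has covered 21% of the way to its product bond order, and N5-C7 has covered 26% of the way to its product bond order. The two forming bonds have made 23% of their change in bond order on average, with a synchronicity of 0.89 at the transition state. The blind forecast that the transition state would be central does not hold: the transition state is early.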